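`C1CC1[C:5]1=[CH:6][CH2:9][C:4](=[O:8])[CH2:3]1`

Two bonds have to break, C9-C4 and C3-C4, and no new bond appears between atoms that start apart. The five-membered ring of the ketone `[O:8]=[C:4]1[CH2:9][CH:6]=[C:5](C2CC2)[CH2:3]1` holds C3, C4, C5, C6 and C9, and C4 carries the carbonyl oxygen O8. Once both ring bonds at C4 are gone, that carbon leaves with O8 as carbon monoxide, `[C-:4]#[O+:8]`. C4-O8 is drawn double in the ketone and triple in the small molecule. What stays behind is an open chain of four carbons, `[CH2:9]=[CH:6][C:5](=[CH2:3])C1CC1`, with the cyclopropyl group still on C5. In that chain C9-C6 rises to a double bond, C5-C3 rises to a double bond, and C6-C5 drops to a single bond.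

A synthetic chemist wants to know two things here. How high is the saddle point of this step, and how much energy lies between the ketone and its two products? The saddle point and the minima on both sides were optimised at B3LYP-D3(BJ)/def2-SVP, and every other level here is a single point on those geometries. How far do the answers differ from level to level?

What follows is electronic energy at B3LYP-D3(BJ)/def2-SVP in the gas phase wherever nothing else is named, with each barrier counted from the reactant at its lowest located minimum. The calculation gives this step a 54.4 kcal/mol barrier in electronic energy above the reactant at its lowest located minimum at B3LYP-D3(BJ)/def2-SVP in the gas phase. The whole change from ring to products carries a reaction energy in electronic energy between the separate, relaxed molecules of the two sides at B3LYP-D3(BJ)/def2-SVP in the gas phase that comes to 30.7 kcal/mol.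

Take the next level, on the same optimised structures. What does the barrier come to there? This reading has a 56.0 kcal/mol barrier in electronic energy above the reactant at its lowest located minimum at M06-2X/6-31G(d)//B3LYP-D3(BJ)/def2-SVP in the gas phase. And the energy between the two sides? Here it stands as a reaction energy in electronic energy between the separate, relaxed molecules of the two sides at M06-2X/6-31G(d)//B3LYP-D3(BJ)/def2-SVP in the gas phase that comes to 29.6 kcal/mol. In electronic energy in the gas phase, the change from B3LYP-D3(BJ)/def2-SVP to M06-2X/6-31G(d)//B3LYP-D3(BJ)/def2-SVP raises the barrier, counted from the reactant at its lowest located minimum, by 1.6 kcal/mol.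

One further level remains, again on the same optimised structures. For the barrier, the step now shows a 54.4 kcal/mol barrier in electronic energy above the reactant at its lowest located minimum at M06-2X/6-311+G(d,p)//B3LYP-D3(BJ)/def2-SVP in the gas phase. Between the two sides stands a reaction energy in electronic energy between the separate, relaxed molecules of the two sides at M06-2X/6-311+G(d,p)//B3LYP-D3(BJ)/def2-SVP in the gas phase that comes to 24.9 kcal/mol. In electronic energy in the gas phase, the change from B3LYP-D3(BJ)/def2-SVP to M06-2X/6-311+G(d,p)//B3LYP-D3(BJ)/def2-SVP moves the barrier, counted from the reactant at its lowest located minimum, by 0.0 kcal/mol, which counts as about the same.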